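`Fc1cc(F)cc([C:6]([CH:3]=[C:1]=[O:2])=[O:7])c1.C[C:9]#[C:8]C`

The two reactions differ in one group: the aryl ring on C6 is a 3,5-difluorophenyl group in one member, `O=C=CC(=O)c1cc(F)cc(F)c1`, and a 4-bromophenyl group in the other, `O=C=CC(=O)c1ccc(Br)cc1`. Both meet the same alkyne, `CC#CC`. The halogens stand on that aryl ring, two fluorine atoms in one member and one bromine atom in the other, and neither halogen is bonded to a reacting atom.

The labelled reaction of the first member is `Fc1cc(F)cc([C:6]([CH:3]=[C:1]=[O:2])=[O:7])c1.C[C:9]#[C:8]C>>C[c:9]1[o:7][c:6](-c2cc(F)cc(F)c2)[cH:3][c:1](=[O:2])[c:8]1C`. In the open partner, C1 is the central carbon of a ketene unit, bonded to O2 and C3, and O7 is the oxygen of the carbonyl group on C6. C8 and C9 are the two alkyne carbons, each with a methyl group. The two new bonds are O7-C9 and C1-C8. The product carries a six-membered ring with one oxygen atom in it.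

The varied ring is therefore attached directly to C6, an atom that forms no new bond of its own, yet C6-C3 and O7-C6 are both among the bonds that change. What does the exchange of the aryl group do to the barrier? Which forming bond has come further in each member? And where does the step end?

The level is ωB97M-V/def2-TZVP//B3LYP-D3(BJ)/def2-SVP in the gas phase and the energies are given in electronic energy, unless something else is named; a barrier is counted from the complex of the two partners. From the 3,5-difluorophenyl member to the 4-bromophenyl member the barrier in electronic energy above the complex of the two partners at ωB97M-V/def2-TZVP//B3LYP-D3(BJ)/def2-SVP in the gas phase goes up by 1.3 kcal/mol, from 25.4 kcal/mol to 26.7 kcal/mol.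

Now the transition states, taken bond by bond. O7-C9 has one end, O7, bonded directly to C6. C1-C8 is reached from C6 only through C3. By bond order is meant the Wiberg bond order in the IAO basis, at B3LYP-D3(BJ)/def2-SVP. Which of these two bonds has made the greater progress in each member? At the transition state of the 3,5-difluorophenyl member, C1-C8 is further along than O7-C9, and at the transition state of the 4-bromophenyl member, O7-C9 is less advanced than C1-C8.

How far has each bond come, and how evenly do the two change? The two members are about the same in the mean share of their change in bond order that the two forming bonds have made, the share of its change in bond order that O7-C9 has made, the share of its change in bond order that C1-C8 has made and the synchronicity, all at the transition state. Where on the path does the saddle point stand? The transition state is early in both members.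

The step ends at the substituted ring of the product, `Cc1oc(-c2cc(F)cc(F)c2)cc(=O)c1C` in one member and `Cc1oc(-c2ccc(Br)cc2)cc(=O)c1C` in the other. The reaction energy in electronic energy between the minima at the two ends of the path at ωB97M-V/def2-TZVP//B3LYP-D3(BJ)/def2-SVP in the gas phase for the 4-bromophenyl member, -49.2 kcal/mol, is higher than that for the 3,5-difluorophenyl member, -50.3 kcal/mol.

A last question concerns how far the difference in barrier hangs on the method. The calculation also has a barrier for the 3,5-difluorophenyl member of 19.6 kcal/mol in electronic energy above the complex of the two partners at B3LYP-D3(BJ)/def2-SVP in the gas phase. Beside it stands a barrier for the 4-bromophenyl member of 20.8 kcal/mol in electronic energy above the complex of the two partners at B3LYP-D3(BJ)/def2-SVP in the gas phase.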